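The forecaster saw the two drawn reactants, the drawn product and the bonds that change; it saw no energy, no geometry and no bond order. In the naming used below, partner A is `[H]/[N:3]=[N:1]/[C:7](N)=[N:6]/[H]`, which bears N1, N3, N6 and C7, and partner B is `[CH2:8]=[C:9](C)C`, which bears C8 and C9. As drawn, C8-N6 forms and C9-N1 forms, and with C7 between the two nitrogen atoms these new links close a ring of five atoms in the product. N3 stays outside that ring. The drawn product bears a formal positive charge on N6 and a formal negative charge on N3, while both reactants are neutral. C9 carries two methyl groups, and C8 is a methylene end.

From these structures the forecaster reasoned that the substituents would set the polarity of the addition. It thought that the methylene end would be the nucleophilic carbon of the alkene, and that the carbon with the two methyl groups could carry positive charge. The forecaster judged, probably mistakenly since the imine nitrogen of an amidine is normally nucleophilic, that N6 would be the electrophilic terminus of the three-atom array. The bond at the methylene end was therefore expected to be a tight partial bond at the saddle point, while the bond at the methyl-bearing carbon was expected to remain long. The forecaster argued that a product with separated charges, made from two neutral molecules without a surrounding medium, should cost energy, and that the reorganisation of the azo group should add to the barrier. It reasoned that one advanced bond and one beginning bond would place the transition state midway along the path.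

The geometry comes before the energies. In the optimised saddle point the contact at the methylene end appears as C8-N6 at 2.00 Å at the transition state. On this distance, the forecast of 2.05 Å for C8-N6 was 0.05 Å too long, which counts as a hit. The contact at the methyl-bearing carbon appears as C9-N1 at 2.20 Å. The forecast of 2.50 Å for C9-N1 was 0.30 Å too long. The motion across the saddle point has a single imaginary frequency of 508i cm-1, and the path runs in one stage.

How much bonding stands behind these lengths is a matter of bond orders, for which a convention is needed: charges are IAO charges and bond orders are Wiberg bond orders in the IAO basis, at B3LYP-D3(BJ)/def2-SVP. By that count the structure has a C8-N6 bond order of 0.42 at the transition state and a C9-N1 bond order of 0.27. Set against the product values, the two forming bonds have made 37% of their change in bond order on average. Concerning the place of the saddle point on the path, the blind forecast that the transition state would be central does not hold: the saddle point is early.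

The height of the saddle point remains. For the energies, barriers are counted from the separated molecules; unless something else is named they are given in electronic energy, in the gas phase, at ωB97M-V/def2-TZVP//B3LYP-D3(BJ)/def2-SVP. At the level of the geometry, the 17.6 kcal/mol of electronic energy to distort partner A, the 9.6 kcal/mol of electronic energy to distort partner B and the electronic interaction energy of -0.8 kcal/mol between them add up to the barrier of 26.4 kcal/mol in electronic energy above the separated molecules at B3LYP-D3(BJ)/def2-SVP in the gas phase. The refined single-point energy yields a barrier in electronic energy above the separated molecules at ωB97M-V/def2-TZVP//B3LYP-D3(BJ)/def2-SVP in the gas phase that comes to 38.8 kcal/mol. Against that value, the blind forecast of 32.0 kcal/mol for the barrier in electronic energy above the separated molecules at ωB97M-V/def2-TZVP//B3LYP-D3(BJ)/def2-SVP in the gas phase was 6.8 kcal/mol too low.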